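Both paths start from the same two molecules, the alkyne `C[C:9]#[CH:4]` and the sulfur compound `CC(C)(C)[S:8][OH:1]`. The alkyne has two distinct ends: C9 carries the methyl group, and C4 carries the terminal hydrogen. In the partner, S8 carries the tert-butyl group and O1, and O1 carries H1. Whichever way the two molecules combine, the drawn changes have the same outline. Three bonds are involved: O1-H1 breaks, one new bond joins sulfur to carbon, and one new bond joins H1 to carbon. The tert-butyl group stays on sulfur throughout. In both products the oxygen is drawn doubly bonded to sulfur, and the triple bond of the alkyne is drawn as a double bond.

The fork lies in how the two alkyne carbons divide sulfur and hydrogen between them. Drawn as `C[C:9]#[CH:4].CC(C)(C)[S:8][OH:1]>>CC(C)(C)[S@:8]([C:9](C)=[CH2:4])=[O:1]`, the sulfur at more substituted carbon path closes C9-S8 and forms C4-H1. Its product is `C=C(C)[S@](=O)C(C)(C)C`, where sulfur and the methyl group share one carbon and the other end of the double bond is a methylene end. Drawn as `C[C:9]#[CH:4].CC(C)(C)[S:8][OH:1]>>CC(C)(C)[S@:8](/[CH:4]=[CH:9]/C)=[O:1]`, the sulfur at less substituted carbon path closes C4-S8 and forms C9-H1. Its product is `C/C=C/[S@](=O)C(C)(C)C`, where sulfur and the methyl group stand on different carbons of the double bond.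

The same atoms are therefore exchanged between two partners, and the structures alone leave several questions open. What distances do the three changing bonds have at each saddle point? How high is each barrier? What, if anything, tells the two saddle points apart? The discussion stays with these two computed paths.

Take the distances one path at a time. Start with sulfur reaching C9. The optimised structure has lengths of 1.43 Å for C4-H1 and 2.41 Å for C9-S8 and 1.17 Å for O1-H1 at the transition state of the sulfur at more substituted carbon path. Now turn to sulfur reaching C4. Here the optimised structure has lengths of 1.47 Å for C9-H1 and 2.35 Å for C4-S8 and 1.15 Å for O1-H1 at the transition state of the sulfur at less substituted carbon path. Each of these structures holds sulfur, H1 and both alkyne carbons in the one saddle point.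

The next question is how high each barrier stands. Unless something else is named, barriers are counted from the separated molecules and given in electronic energy, in the gas phase, at ωB97M-V/def2-TZVP//B3LYP-D3(BJ)/def2-SVP. Set side by side, going from the sulfur at less substituted carbon path to the sulfur at more substituted carbon path lowers the barrier in electronic energy above the separated molecules at ωB97M-V/def2-TZVP//B3LYP-D3(BJ)/def2-SVP in the gas phase by 3.0 kcal/mol, from 17.7 kcal/mol to 14.7 kcal/mol. On these barriers, the sulfur at more substituted carbon path is favoured over the sulfur at less substituted carbon path, of the paths computed.

What tells the two saddle points apart? One place to look is the transfer of H1, where one bond is being lost and another is forming. For the terms of that comparison, by bond order is meant the Wiberg bond order in the IAO basis, at B3LYP-D3(BJ)/def2-SVP. On the path through C4 for sulfur, at the transition state of the sulfur at less substituted carbon path, O1-H1 and C9-H1 are about equally far along. Turning to the path through C9 for sulfur, O1-H1 and C4-H1 are about equally far along at the transition state of the sulfur at more substituted carbon path. Across the pair, the two paths are about the same in the O1-H1 distance, the mean share of their change in bond order that the three forming and breaking bonds have made and the synchronicity, all at the transition state.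

The two products differ in where sulfur stands on the double bond, and each path has its own reaction energy. The reaction energy in electronic energy between the separate, relaxed molecules of the two sides at ωB97M-V/def2-TZVP//B3LYP-D3(BJ)/def2-SVP in the gas phase on the sulfur at less substituted carbon path, -29.9 kcal/mol, is lower than that on the sulfur at more substituted carbon path, -28.5 kcal/mol.

One further comparison comes from the method used for the geometries, and the reader may set it beside the gap already given: the barrier in electronic energy above the separated molecules at B3LYP-D3(BJ)/def2-SVP in the gas phase on the sulfur at less substituted carbon path, 11.5 kcal/mol, is higher than that on the sulfur at more substituted carbon path, 8.3 kcal/mol.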